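`COC(=O)[C:1]1=[CH:8][C@H:3]2[C@@H](Cl)C[C@@H:6]1[O:9][C:4]2=O`

Study notes on a bicyclic lactone. C4 is the lactone carbonyl carbon, bonded to O9 and to C3, and O9 goes on to C6. C3 and C6 are the two bridgeheads. C3 has the chlorine-bearing carbon next to it, along with C8 of the ring alkene. C6 has a methylene next to it, along with C1, and C1 carries the methyl ester group and is double-bonded to C8.

The step as drawn: `COC(=O)[C:1]1=[CH:8][C@H:3]2[C@@H](Cl)C[C@@H:6]1[O:9][C:4]2=O>>COC(=O)[C:1]1=[CH:6]C[C@H](Cl)[CH:3]=[CH:8]1.O=[C:4]=[O:9]`. As drawn, from left to right, this step is a retro-Diels-Alder loss of carbon dioxide from the bicyclic adduct of a 2-pyrone and an alkene. C3-C4 and C6-O9 break. C8-C1 drops to a single bond, while C3-C8, C1-C6 and O9-C4 each rise to a double bond.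

The forecaster reasoned that C6-O9 should be the weaker and more polar of the two breaking bonds. Stretching it would place electron density on O9, and the charge left at C6 should spread over the alkene at C1 and C8. The forecaster thought that C3-C4 would offer nothing comparable until the carbonyl at C4 had become cumulated. The forecaster concluded that C6-O9 would change before C3-C4. The forecaster expected one transition state with no intermediate, since neither a zwitterion nor a diradical should be stable here. The strongly downhill loss of carbon dioxide should pull the transition state toward the reactant side, yet the forecaster judged that it would be central. The forecaster expected the ester group on C1 to raise the barrier only slightly.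

Convention for the energies: unless something else is named, an energy here is an electronic energy at B3LYP-D3(BJ)/def2-SVP in the gas phase and a barrier is counted from the minimum at the reactant end of the path. Likewise, by bond order is meant the Wiberg bond order in the IAO basis.

Along the path the bonds to watch are C3-C4 and C6-O9. Once 2% of the stretch of the path in which the bonds change lies behind, the electronic energy at B3LYP-D3(BJ)/def2-SVP in the gas phase has come to 7.5 kcal/mol above the minimum at the reactant end of the path; C3-C4 measures 1.55 Å (bond order 0.90), C6-O9 measures 1.60 Å (0.82).

How many stages does the path have? The blind forecast that the path would run in one stage holds: the path has a single stage.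

Now the sequence. The forecast that C6-O9 would change before C3-C4 along the path holds: along the path C6-O9 changes before C3-C4. C6-O9 is half changed at 39% of the stretch of the path in which the bonds change, and C3-C4 is half changed at 57% of that stretch.

Where does the transition state lie? The transition state lies at 51% of that stretch. The blind forecast that the transition state would be central holds: at the transition state the two breaking bonds stand, on average, at 54% of their change in bond order; under 40% counts as early and over 60% as late, so it is central; the per cent of the stretch measures something else, the place on the way.

For the height of the saddle, the calculation gives a 37.8 kcal/mol barrier in electronic energy above the minimum at the reactant end of the path at ωB97M-V/def2-TZVP//B3LYP-D3(BJ)/def2-SVP in the gas phase. The energies along the path themselves give a 31.3 kcal/mol barrier in electronic energy above the minimum at the reactant end of the path at B3LYP-D3(BJ)/def2-SVP in the gas phase. The blind forecast of 29.0 kcal/mol for the barrier in electronic energy above the minimum at the reactant end of the path at B3LYP-D3(BJ)/def2-SVP in the gas phase turned out 2.3 kcal/mol too low.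

At the saddle point the bonds to read are again C3-C4 and C6-O9. Once 51% of the stretch of the path in which the bonds change lies behind, the electronic energy at B3LYP-D3(BJ)/def2-SVP in the gas phase has come to 31.3 kcal/mol above the minimum at the reactant end of the path; C3-C4 measures 1.83 Å (bond order 0.55), C6-O9 measures 2.15 Å (0.28). The point at 51% of that stretch is not the path's end: its energy stands 41.8 kcal/mol above the minimum at the product end of the path. The step carries a -10.5 kcal/mol reaction energy in electronic energy between the minima at the two ends of the path at B3LYP-D3(BJ)/def2-SVP in the gas phase.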